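How high is the barrier of this step, and how far does that number differ from one level of theory to another?

Start with the drawing, `C[N+:3](C)([CH2:2][CH3:6])[CH-:7][c:8]1ccncc1>>[CH2:6]=[CH2:2].C[N:3](C)[CH2:7][c:8]1ccncc1`, and look at what sits on the reacting atoms. N3 carries the formal positive charge and four carbons: two methyl groups, C2 of the ethyl group, and C7. C7 stands next to N3, carries the formal negative charge and is joined to C8 of a pyridine ring, a six-membered ring with one nitrogen. C6 is the methyl end of the ethyl group, and it holds H6. On the right stand ethene and an amine in which N3 keeps both methyl groups and C7. Now read the two sides against each other: H6-C7 forms, H6-C6 breaks, C2-N3 breaks, and C6-C2 rises to a double bond.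

The step drawn here, read from left to right, is an alpha',beta elimination of a free ammonium ylide over five centres, the ylide carbon taking the beta hydrogen, giving an alkene and a tertiary amine.

The saddle point and the minima on both sides of it were optimised at B3LYP-D3(BJ)/def2-SVP, and every other level here is a single point on those geometries. That leaves two open questions. How high is the barrier at the geometry's own level, and what do the other levels give for this same saddle point?

What follows is electronic energy at B3LYP-D3(BJ)/def2-SVP in the gas phase wherever nothing else is named, with each barrier counted from the reactant at its lowest located minimum. For the saddle point, the calculation has a barrier in electronic energy above the reactant at its lowest located minimum at B3LYP-D3(BJ)/def2-SVP in the gas phase that comes to 12.1 kcal/mol. The step as a whole comes with a reaction energy in electronic energy between the separate, relaxed molecules of the two sides at B3LYP-D3(BJ)/def2-SVP in the gas phase that comes to -21.6 kcal/mol.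

Now take the second level on these geometries, where the saddle point has a barrier in electronic energy above the reactant at its lowest located minimum at B3LYP/6-31G(d)//B3LYP-D3(BJ)/def2-SVP in the gas phase that comes to 12.7 kcal/mol. Beside that number stands a reaction energy in electronic energy between the separate, relaxed molecules of the two sides at B3LYP/6-31G(d)//B3LYP-D3(BJ)/def2-SVP in the gas phase that comes to -30.1 kcal/mol. Going from B3LYP-D3(BJ)/def2-SVP to B3LYP/6-31G(d)//B3LYP-D3(BJ)/def2-SVP, in electronic energy in the gas phase, moves the barrier, counted from the reactant at its lowest located minimum, by 0.6 kcal/mol, which counts as about the same.

What do the two remaining levels give? Take the one with the basis set just used. Here the saddle point comes out with a barrier in electronic energy above the reactant at its lowest located minimum at M06-2X/6-31G(d)//B3LYP-D3(BJ)/def2-SVP in the gas phase that comes to 19.9 kcal/mol. The two sides of the step are then separated by a reaction energy in electronic energy between the separate, relaxed molecules of the two sides at M06-2X/6-31G(d)//B3LYP-D3(BJ)/def2-SVP in the gas phase that comes to -20.9 kcal/mol. Going from B3LYP-D3(BJ)/def2-SVP to M06-2X/6-31G(d)//B3LYP-D3(BJ)/def2-SVP, in electronic energy in the gas phase, raises the barrier, counted from the reactant at its lowest located minimum, by 7.8 kcal/mol.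

One level is left, with the same name and another basis set. The saddle point there has a barrier in electronic energy above the reactant at its lowest located minimum at M06-2X/6-311+G(d,p)//B3LYP-D3(BJ)/def2-SVP in the gas phase that comes to 21.2 kcal/mol. For the two sides, the calculation has a reaction energy in electronic energy between the separate, relaxed molecules of the two sides at M06-2X/6-311+G(d,p)//B3LYP-D3(BJ)/def2-SVP in the gas phase that comes to -20.5 kcal/mol. Going from B3LYP-D3(BJ)/def2-SVP to M06-2X/6-311+G(d,p)//B3LYP-D3(BJ)/def2-SVP, in electronic energy in the gas phase, raises the barrier, counted from the reactant at its lowest located minimum, by 9.1 kcal/mol.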